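Bonds to make and bonds to take down in `O=C[C:9]#[N+:2][S-:8].CC[C:6](C=O)=[CH2:5]>>CC[C@:6]1(C=O)[S:8][N:2]=[C:9](C=O)[CH2:5]1`: C9-C5 forms, S8-C6 forms, C9-N2 goes from triple to double as drawn, and C5-C6 drops to a single bond. As drawn, from left to right, this step is a 1,3-dipolar cycloaddition of a nitrile sulfide to an alkene. No bond breaks outright: each of the two old multiple bonds keeps a bond between the same atoms, and the sulfur-nitrogen link is drawn on both sides of the arrow.

The nitrile sulfide `O=C[C:9]#[N+:2][S-:8]` is an open chain. C9 carries a formyl group and is triply bonded to N2. N2 bears the formal plus charge. S8 sits at the chain end, has N2 as its one neighbour, and bears the formal minus charge.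

The alkene `CC[C:6](C=O)=[CH2:5]` has a methylene end, C5, with two hydrogens and nothing else beyond its double bond to C6. C6 bears an ethyl group and a formyl group and has no hydrogen. The two ends of this alkene differ as drawn: a bare methylene end and an end with two carbon substituents. The pairing of the ends is carbon to carbon at C9 and C5, and sulfur to the substituted carbon at S8 and C6. None of the bonds inside the formyl groups or the ethyl group changes.

New in `CC[C@@:6]1(C=O)[CH2:5][C:9](C=O)=[N:2][S:8]1` is a five-membered ring of C6, S8, N2, C9 and C5, and the formal charges on N2 and S8 are gone. C9 bears its formyl group and a double bond to N2, S8 has two neighbours, and C5 is a ring methylene. C6 bears S8, C5, the ethyl group and the formyl group, four different neighbours, and it is a stereocentre, drawn as one configuration.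

Gas phase, electronic energies, barriers from the complex of the two partners; the geometries come from B3LYP-D3(BJ)/def2-SVP. Counted from the separated molecules this step's barrier at M06-2X/def2-TZVP is 5.4 kcal/mol: the two first bind to a complex 4.6 kcal/mol below them, and it is from that complex that the climb to the saddle point starts; so the barriers here count from it. From M06-2X/def2-TZVP to ωB97M-V/def2-TZVP this step's barrier goes from 10.0 kcal/mol to 9.4 kcal/mol: by -0.6 kcal/mol. Its class, 667 steps computed alike, has a median of -0.9 kcal/mol for that change, with eight of ten from -1.5 kcal/mol to -0.3 kcal/mol: this step lies inside that span. What to allow for on a next step of this class computed alike: 0.6 kcal/mol around the barrier at M06-2X/def2-TZVP with the class's median added, as in eight of ten or more of these steps. This step's own sum, 9.1 kcal/mol, misses its barrier at ωB97M-V/def2-TZVP by 0.3 kcal/mol: within the allowance; without the median added the miss is 0.6 kcal/mol; this step is one of the 667 steps counted.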